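Two bonds are at issue in `[c:2]1(c(=O)[nH]c2c(c([cH:7]1)=O)c(c(c(c2)C)[N+](=O)[O-])C)[O-:1].C(=C)[CH2:9][Br:4]>>[O:1]([CH2:9]C=C)[c:2]1c(=O)[nH]c2c(c(=O)[cH:7]1)c(c([N+](=O)[O-])c(c2)C)C.[Br-:4]`: O1-C9 forms and C9-Br4 breaks. The step is an SN2 attack on an alkyl halide by an aryloxide. In the substrate, O1 bears a formal negative charge and is bonded to C2, a ring carbon whose neighbours are C7 and a carbonyl carbon. The substrate holds a seven-membered ring with two carbonyl groups and a ring nitrogen that bears hydrogen, and this ring is fused to a six-membered carbon ring carrying two methyl groups and a nitro group. In the allyl bromide, C9 is the methylene carbon between Br4 and the vinyl group. In the products, O1 is bonded to C9 and Br4 stands alone as bromide.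

How high is the saddle point between these two sides? In which kind of energy is its height read, and from which zero is it counted?

Throughout, the scale is gas-phase electronic energy, from the separated molecules, unless said otherwise. The origin of geometries and energies is the neural network potential OrbMol v2. In the calculation the step has a barrier that comes to 7.7 kcal/mol in electronic energy above the isolated molecules. A single initial conformer stands behind the barrier.

Beside the bare electronic energy stands free energy, with its low modes treated after Grimme. In that treatment each vibration's entropy lies between that of a harmonic oscillator and that of a free rotor, the softer the vibration the closer to the rotor, while zero-point energy and enthalpy stay harmonic. The barrier from the separated molecules rises by 13.8 kcal/mol as free energy (298 K, 1 atm, low modes treated after Grimme) replaces electronic energy. The step then has a barrier that comes to 21.5 kcal/mol in free energy above the isolated molecules.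

Where else can the count begin, for two partners that meet before they react? Counting from the complex of the two partners instead of the isolated molecules adds 12.2 kcal/mol to the electronic barrier. The step there has a barrier that comes to 19.9 kcal/mol in electronic energy above the two partners' complex. Its free-energy counterpart is a barrier that comes to 20.5 kcal/mol in free energy above the partners' complex. The potential imitates ωB97M-V in def2-TZVPD.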